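Which bonds change in `CCC(=O)[C:6]1=[CH:7][CH2:3][C:4](=[O:8])[C@H:1]1C>>CCC(=O)/[C:6]([CH:7]=[CH2:3])=[CH:1]/C.[C-:4]#[O+:8]`, and what margin does a further step of its class need? The carbon C4 carries the ring carbonyl oxygen O8, and its two ring neighbours are C3, a methylene, and C1, which bears a methyl group and one hydrogen and is a stereocentre as drawn. Next to C1 stands C6, which bears the propanoyl group and is doubly bonded to C7, and C7 is bonded to C3. As drawn, from left to right, this step is a cheletropic loss of carbon monoxide from a cyclic ketone to a diene.

The left side is one molecule, `CCC(=O)[C:6]1=[CH:7][CH2:3][C:4](=[O:8])[C@H:1]1C`, a five-membered ring ketone. The right side is two molecules: the diene `[CH2:3]=[CH:7]/[C:6](=[CH:1]\C)C(=O)CC`, an open-chain ketone, and carbon monoxide, `[C-:4]#[O+:8]`. Two bonds break, C3-C4 and C1-C4, and these free C4 and O8 from the ring. C4-O8, drawn double in the ring ketone, is drawn triple in carbon monoxide. C3-C7 rises to a double bond, C6-C1 rises to a double bond, and C7-C6 drops to a single bond. C3 is now a terminal methylene. C1 is a stereocentre no longer, and its double bond to C6 is drawn with the methyl group trans to the propanoyl group.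

The energies are electronic, in the gas phase; one set of geometries, optimised at B3LYP-D3(BJ)/def2-SVP, serves both levels; each reaction energy is taken between the separate, relaxed molecules of the two sides. From M06-2X/def2-TZVP to ωB97M-V/def2-TZVP this step's reaction energy goes from 26.1 kcal/mol to 27.3 kcal/mol; the shift is +1.2 kcal/mol. Over 454 counted steps of this class, shifts run from +1.0 kcal/mol to +2.6 kcal/mol in eight cases of ten, with a median of +1.8 kcal/mol; among those counted, this step lies inside that span. On a further step of the class, the reaction energy at ωB97M-V/def2-TZVP is estimated as the one at M06-2X/def2-TZVP plus 1.8 kcal/mol; 0.8 kcal/mol is the margin, that span's farthest reach from its median; such a margin covers the move from one level to the other and says nothing of the error left at the second. Worked on this step, 26.1 kcal/mol plus 1.8 kcal/mol makes 27.9 kcal/mol, against 27.3 kcal/mol at ωB97M-V/def2-TZVP, a gap of 0.6 kcal/mol, inside the margin.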